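`[CH:3]#[N+:6][CH2-:2].CC(C)(C)[C:9]#[CH:4]>>CC(C)(C)[C:9]1=[CH:4][CH2:2][N:6]=[CH:3]1`

`[CH:3]#[N+:6][CH2-:2].O=[N+]([O-])c1ccc([C:9]#[CH:4])cc1>>O=[N+]([O-])c1ccc([C:9]2=[CH:4][CH2:2][N:6]=[CH:3]2)cc1`

Taken from left to right as drawn, each of the two reactions is a 1,3-dipolar cycloaddition of a nitrile ylide to an alkyne.

One change separates the two drawings: the group on C9, tert-butyl in the tert-butyl member and 4-nitrophenyl in the 4-nitrophenyl member. The left-hand side of each holds two separate molecules. One is the nitrile ylide: C3 carries one hydrogen and is triple-bonded to N6, and N6 is singly bonded to the methylene carbon C2, with a formal plus on N6 and a formal minus on C2. The other is the terminal alkyne, C9 triple-bonded to C4, with C4 carrying one hydrogen. The right-hand side is one neutral molecule with a five-membered ring. Round that ring run C9, C4, C2, N6 and C3. Two bonds form, C3-C9 and C2-C4, and none breaks. C9-C4 is a triple bond on the left and a double bond on the right; the carbon-nitrogen triple bond of the ylide is a double bond on the right as well, and both formal charges are gone. On both sides the changed group stands directly on C9, an atom whose bonds change. In the 4-nitrophenyl member C9 holds a benzene ring carbon, and the nitro group is para to that carbon, further off from the reacting atoms.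

A difference of 1.0 kcal/mol or less is too close to call; above that, the lower reaction energy is the more negative or less positive one; right-hand side less left-hand side, taken between the separate, relaxed molecules of the two sides: that is either member's reaction energy; the reaction energies compared are electronic ones, from the single level B3LYP-D3(BJ)/def2-SVP; reactants and products keep their gas-phase structures, and the solvent model is applied to these in a single-point calculation.

The reaction energies in the gas phase are -91.8 kcal/mol (the tert-butyl member) and -92.3 kcal/mol (the 4-nitrophenyl member): a difference of 0.5 kcal/mol, too close to call.

The tert-butyl member's reaction energy in a conductor-like polarizable continuum model of toluene amounts to -91.1 kcal/mol, the 4-nitrophenyl member's to -92.2 kcal/mol; the difference comes to 1.1 kcal/mol, and the lower value belongs to the 4-nitrophenyl member.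

The difference, the 4-nitrophenyl member's reaction energy less the tert-butyl member's, is itself a reaction energy: that of a formal exchange, the 4-nitrophenyl member's reaction run forwards and the tert-butyl member's run backwards.

On going from the gas phase to the conductor-like model of toluene the reaction energy of the tert-butyl member shifts by +0.7 kcal/mol, the one of the 4-nitrophenyl member by +0.1 kcal/mol; the difference reads -0.5 kcal/mol in the gas phase and -1.1 kcal/mol in the conductor-like model of toluene and so changes by 0.6 kcal/mol.

From 305 reactions of this class 330 pairs were formed and counted: one reaction energy shifts by 0.6 kcal/mol and a pair's difference by 0.2 kcal/mol (median sizes); in eight pairs out of ten the difference changes by 0.3 kcal/mol at most; for the 193 pairs that can be ranked in the gas phase, the ranking in the conductor-like model of toluene is the same in 183, reversed in none and too close to call in 10; this pair was itself counted for the class.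

Looking ahead to the next pair of this class, no correction is applied: the difference in the gas phase is taken over in the conductor-like model of toluene, and eight times out of ten that misses by 0.3 kcal/mol or less; the lower member stays the lower in 183 of 193 pairs that can be ranked; for a single reaction energy the median shift is 0.6 kcal/mol: at least twice a difference's 0.2 kcal/mol; what is measured is the change of medium, not the error of the continuum model.

This pair's own difference changes by 0.6 kcal/mol between the two settings, outside the rule's 0.3 kcal/mol; no ranking can be given in the gas phase; in the conductor-like model of toluene the 4-nitrophenyl member is the lower.

How often such an estimate holds was counted on some computed cases of the class; for further cases it may hold less often.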